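On seeing `c1(NC(=S)N/N=C2/c3cc([N+]([O-])=O)[cH:5][cH:6][c:1]3N(C2=O)CN2CCCCC2)ccc(cc1)C.F[C:9](F)F>>[CH:5]1[C@@H:6]([C:1]2N(CN3CCCCC3)C(/C(C2=CC=1[N+]([O-])=O)=N\NC(Nc1ccc(cc1)C)=S)=O)[C:9](F)(F)F`, the forecaster reasoned that the trifluoromethyl radical would be very reactive and strongly electrophilic and would add to an arene with only a small electronic barrier.

What happens here is an attack of a small carbon radical at a carbon of a six-membered aromatic ring.

Reading the drawing for myself: C9 is the carbon of the trifluoromethyl radical, and C6 is a ring carbon bearing hydrogen, bonded to C1 and C5. C1 carries the ring nitrogen of the five-membered ring. The nitro group sits on the carbon next to C5. The one new bond is C6-C9. C1-C6 and C6-C5 are aromatic in the reactant and drop to single bonds in the product. In the product C6 holds its hydrogen and the trifluoromethyl group, and the unpaired electron is drawn on C1.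

Back to the forecaster's line of thought. The forecaster reasoned that a radical developing at C1 would gain from the nitrogen lone pair. It thought the amide carbonyl would tie up part of that lone pair. The forecaster judged that the nitro group and the hydrazone-bearing carbon would make the ring poorer. That withdrawal should slightly disfavour charge transfer to an electrophilic radical and should raise the electronic barrier a little. The forecaster reasoned that joining two separate species into one would cost far more free energy than the electronic part. It concluded that this entropy term would dominate the barrier. The forecaster also argued that an easy, clearly exothermic step would mean an early transition state. Such a transition state should have a long forming C6-C9 bond.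

Now the calculation. Numbers mean gas-phase free energy (298 K and 1 atm, Grimme's treatment of low modes), measured from the separate molecules.

The energies and structures rest on OrbMol v2, which is a neural network potential.

The climb to the transition state comes out as a 16.3 kcal/mol barrier. The blind forecast of 13.0 kcal/mol for the barrier proved 3.3 kcal/mol too low. A single starting conformer stands behind the barrier.

The step as a whole carries a reaction energy of -4.6 kcal/mol, between the separated, relaxed molecules of the two sides.

Next, the ring around the attacked carbon. On the C1 side the ring shows a C1-C6 distance of 1.38 Å in the path's first minimum, then C1-C6 at 1.41 Å at the transition state and C1-C6 at 1.49 Å at the path's product end. The C5 side has C6-C5 of length 1.39 Å at the reactant end, then C6-C5 at 1.42 Å at the saddle and C6-C5 at 1.51 Å at the path's product end.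

The new bond itself shows C6-C9 measuring 1.55 Å in the path's last minimum and C6-C9 at 2.17 Å at the transition state. The forecast of 2.30 Å for C6-C9 lay 0.13 Å too long. The potential imitates ωB97M-V in def2-TZVPD. A shift fitted to DFT on related steps raised the energy of the separated reactants by four tenths of a kcal/mol.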